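How does this acylketene join the alkyne, and how far does its barrier differ from one calculation to the next?

Let us begin with what sits on each atom in the reaction as drawn, `c1cc([C:5]([CH:6]=[C:7]=[O:10])=[O:9])ccn1.C[C:4]#[C:2]C>>C[c:4]1[o:9][c:5](-c2ccncc2)[cH:6][c:7](=[O:10])[c:2]1C`. In the partner on the left, C5 is a carbonyl carbon: it holds O9 by a double bond, carries the pyridine ring, and is joined to C6 by a single bond. C6 bears one hydrogen and holds C7 by a double bond. C7 holds O10 by a double bond as well, so C7 stands between two double bonds, and that is the ketene unit. The carbonyl group at C5 and the ketene unit at C7 thus share C6 as their link. The second partner is simple: C4 and C2 hold each other by a triple bond, and each carries one methyl group.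

Now read the product, `C[c:4]1[o:9][c:5](-c2ccncc2)[cH:6][c:7](=[O:10])[c:2]1C`. Its ring runs O9, C4, C2, C7, C6, C5 and back to O9, six atoms with one oxygen among them. So two bonds must form: O9-C4 forms between the carbonyl oxygen and one alkyne carbon, and C7-C2 forms between the ketene carbon and the other alkyne carbon. The chain between them has to change as well. O9-C5 drops to a single bond, C5-C6 rises to a double bond, and C6-C7 drops to a single bond. C4-C2, a triple bond in the alkyne, stands as a double bond in the product. O10 stays on C7 as the carbonyl oxygen of the new ring, the methyl groups stay on C4 and C2, and the pyridine ring stays on C5. All of these changes fall in the same step, so the question is how high the barrier of this one step is.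

Each number in a solvent rests on single points at the gas-phase geometries, in electronic energy at B3LYP-D3(BJ)/def2-SVP, and is set against the gas phase; the barrier is counted from the complex of the two partners; up to 0.5 kcal/mol counts as about the same. For this step the calculation gives a barrier of 20.4 kcal/mol in the gas phase. In acetonitrile the conductor-like model raises the barrier by 0.1 kcal/mol and SMD raises it by 0.1 kcal/mol: both count as about the same as in the gas phase. In toluene the conductor-like model leaves the barrier unchanged to the tenth of a kcal/mol and SMD lowers it by 0.6 kcal/mol: the first counts as about the same as in the gas phase. Acetonitrile and toluene leave the barrier about where the other does, 0.1 kcal/mol apart, both in the conductor-like model. Charges are IAO charges. The labelled atoms are C2 and C4 of the alkyne and C5, C6, C7, O9 and O10 of the other partner; at them O9-C4 and C7-C2 form, while O9-C5, C5-C6, C6-C7 and C4-C2 change in order. Signs aside, the labelled atoms bear 0.11 e more charge at the transition state than at the reactant end of the path. Of every 100 steps computed alike whose labelled atoms bear over 0.10 e more charge, signs aside, at the transition state, acetonitrile in the conductor-like model lowers the barrier in 62, leaves it about the same in 21 and raises it in 17: this step is one of the 21 with about the same barrier; in SMD acetonitrile leaves this step's barrier about the same.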